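What barrier does difluorocarbene face in adding to this alkyne, and how far does that number differ from one calculation to another?

Let us start from the drawing and take it slowly: `[F:3][C:1][F:4].Brc1ccc([C:6]#[C:9]c2ccccc2)cc1>>Brc1ccc([C:6]2=[C:9](c3ccccc3)[C@@:1]2([F:3])[F:4])cc1`. Look at the left side first. C1 is the carbene carbon, and it carries just two atoms, the fluorines F3 and F4. C6 and C9 are the two ends of the triple bond. C6 bears a benzene ring with a bromine para to the alkyne, and C9 bears a plain phenyl ring. So the two ends of the triple bond carry rings that differ by that one bromine.

Now look at the right side. The product as drawn holds a three-membered ring, a cyclopropene. Its ring atoms are C1, C6 and C9, and C1 still bears F3 and F4. Two bonds must therefore form, C1-C6 and C1-C9, and C6-C9 goes from a triple bond to a double bond in the same step. Count the bonds at each atom: C1 holds two on the left and four on the right, while C6 and C9 each give up one of the three bonds between them and take one to C1 in exchange. No bond is drawn as broken, and nothing leaves.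

What remains to ask is how high the saddle point stands on the way from the two partners to that product.

Each number in a solvent rests on single points at the gas-phase geometries, in electronic energy at B3LYP-D3(BJ)/def2-SVP, and is set against the gas phase; the barrier is counted from the complex of the two partners; up to 0.5 kcal/mol counts as about the same. For this addition the calculation gives a barrier of 5.7 kcal/mol in the gas phase. In the conductor-like model acetonitrile raises the barrier by 0.2 kcal/mol and toluene raises it by 0.1 kcal/mol: both count as about the same as in the gas phase. C6 keeps its bromine-bearing ring and C9 its phenyl ring in the product as drawn. In SMD acetonitrile lowers the barrier by 0.2 kcal/mol and toluene lowers it by 0.4 kcal/mol: both count as about the same as in the gas phase. Which of the two continuum models is used, the conductor-like one or SMD, moves the barrier by no more than 0.5 kcal/mol for either solvent. The carbene carbon C1 ends up as the one ring atom with no aryl group. By charge is meant the IAO charge. The labelled atoms are C1, the carbene carbon, with its fluorines F3 and F4, and C6 and C9, the alkyne carbons; C1-C6 and C1-C9 form there, and C6-C9 goes from a triple bond to a double bond. At the transition state the labelled atoms bear about as much charge, signs aside, as at the reactant end of the path. In every 100 steps computed alike whose labelled atoms bear about as much charge, signs aside, at the transition state, acetonitrile in the conductor-like model lowers the barrier in 46, raises it in 18 and leaves it about the same in 36: this step belongs to the 36 with about the same barrier; in SMD acetonitrile leaves this step's barrier about the same.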